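`FC(F)(F)CC[S@H+:7][SiH2-:2]>>FC(F)(F)CC[S:7][SiH3:2]`

`COc1cccc(CC[S@@H+:7][SiH2-:2])c1>>COc1cccc(CC[S:7][SiH3:2])c1`

Each of the two reactions drawn here, read from left to right, is a shift of a hydrogen from sulfur to silicon in the Lewis adduct of a silylene with a single thiol molecule, the second half of the insertion into the S-H bond, computed in the gas phase.

The single change between the two structures is the group at the end of a two-carbon chain: a trifluoromethyl group in the trifluoromethyl member, and a benzene ring with a methoxy group meta to the chain in the 3-methoxyphenyl member. All the remaining atoms are drawn alike. In each reactant the chain is attached to S7, a sulfur that also bears H7 and is bonded to Si2, the silicon of the silylene unit, which carries two further hydrogens. Each reactant is drawn with a formal positive charge on S7 and a formal negative charge on Si2. In both reactions the S7-H7 bond breaks and the Si2-H7 bond forms, and Si2 and S7 are joined on both sides of the arrow. The changed group is bonded to neither reacting atom, nor to a neighbour of one: two methylene carbons lie between it and S7. Each product is a neutral silyl sulfide with no formal charges, in which S7 bears the chain and Si2, and Si2 carries three hydrogens, the former H7 among them.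

A gap is called only where it is larger than 1.0 kcal/mol; for either member a barrier is the height above the reactant at its lowest located minimum; the numbers compared are electronic energies at B3LYP-D3(BJ)/def2-SVP; the energies in both media rest on the geometries optimised in the gas phase.

In the gas phase, the trifluoromethyl member has a barrier of 14.7 kcal/mol and the 3-methoxyphenyl member one of 16.1 kcal/mol; between the two lies a gap of 1.4 kcal/mol, the trifluoromethyl member being the lower.

The trifluoromethyl member's barrier stands at 17.2 kcal/mol and the 3-methoxyphenyl member's at 18.2 kcal/mol in a conductor-like polarizable continuum model of toluene: the two lie 1.0 kcal/mol apart, too close to call.

With the change of medium the trifluoromethyl member's barrier moves by +2.5 kcal/mol and the 3-methoxyphenyl member's by +2.1 kcal/mol; the gap, the 3-methoxyphenyl member's barrier less the trifluoromethyl member's, goes from +1.4 kcal/mol to +1.0 kcal/mol: a move of 0.4 kcal/mol.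

Taking the counted pairs of the class together, 123 pairs of 117 reactions, the sizes of the moves have these medians: 2.1 kcal/mol for a barrier, 0.2 kcal/mol for a gap; for eight of ten gaps the move is 0.4 kcal/mol or less; taken over the 50 pairs whose gap is called in the gas phase: the same order in the conductor-like model of toluene in 43, the other order in none, too close to call in 7; this pair is among those counted.

Should a further pair of this class come up, the estimate of the gap in the conductor-like model of toluene is the gap in the gas phase, to within 0.4 kcal/mol in eight cases of ten; a single barrier is another matter: its median move, 2.1 kcal/mol, is at least twice the gap's, 0.2 kcal/mol; these numbers leave aside how near the continuum model comes to the truth.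

For this pair the gap's move is 0.4 kcal/mol: within the 0.4 kcal/mol that covers eight cases of ten; the trifluoromethyl member has the lower barrier in the gas phase; in the conductor-like model of toluene the two are too close to call.

How often such an estimate holds was counted on some computed cases of the class; for further cases it may hold less often.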